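Study note, so I remember how this forecast was set up: the forecaster had the structures, the bonds that change, the level, the medium and the question, and it saw no number of the calculation. The step as drawn is `C[N+:5](=[CH2:2])[N-:9]C(=O)C(F)(F)F.Fc1ccccc1[C:6]#[CH:4]>>C[N:5]1[CH2:2][C:6](c2ccccc2F)=[CH:4][N:9]1C(=O)C(F)(F)F`. As drawn, from left to right, this step is a 1,3-dipolar cycloaddition of an azomethine imine to an alkyne. Partner A is `[CH2:2]=[N+:5](C)[N-:9]C(=O)C(F)(F)F`, which bears C2, N5 and N9, and partner B is `[CH:4]#[C:6]c1ccccc1F`, which bears C4 and C6.

First, what the drawing itself shows. C2 is a methylene carbon, double-bonded to N5. N5 carries a methyl group and the formal plus charge. N9 carries the formal minus charge and the trifluoroacetyl group. On the other partner, C6 is the alkyne carbon that bears the fluorophenyl ring, and C4 is the terminal alkyne carbon with its hydrogen. C2-C6 forms and N9-C4 forms in the same step, C2-N5 drops to a single bond, and C6-C4 drops from a triple to a double bond. The product holds a five-membered ring.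

Now the forecaster's line of thought. The forecaster reasoned that the trifluoroacetyl group pulls electron density out of N9. It reasoned that this would make N9 a poorer nucleophile, so N9-C4 should be the longer of the two forming bonds at the transition state. The forecaster thought that C2 would be the more reactive end of partner A. It argued that the fluorophenyl ring on C6 would polarize the triple bond, and that C2-C6 should be the shorter forming bond. For the position of the transition state, the forecaster argued that turning two pi bonds into two sigma bonds and a ring is strongly downhill, so the transition state should sit early on the path. For the barrier, the forecaster reasoned that an alkyne is a stiff and weakly polarizable partner. It thought that the stabilized, electron-poor dipole would have a larger gap to bridge, and that both points should push the barrier up.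

On to the calculation, starting with the structure at the top of the path. This saddle point has a single imaginary frequency of 341i cm-1. Of the stretching of the two forming bonds in the imaginary mode, C2-C6 makes up 73%.

Bond by bond, then. For the new carbon-carbon bond the calculation has C2-C6 at 1.52 Å at the product end of the path and C2-C6 at 2.25 Å at the transition state. The forecast of 2.20 Å for C2-C6 was 0.05 Å too short, which counts as a hit. For the new nitrogen-carbon bond the optimised structures have N9-C4 at 1.40 Å at the product end of the path and N9-C4 at 2.20 Å at the transition state. The forecast of 2.40 Å for N9-C4 was 0.20 Å too long.

Next question: how far has everything moved at that point? The bond orders are of Wiberg's kind, in the IAO basis and the charges are IAO charges, at B3LYP-D3(BJ)/def2-SVP. The forming bonds appear as C2-C6 with a bond order of 0.29 at the transition state and N9-C4 with a bond order of 0.29. For the double bond of partner A and the triple bond of partner B, the same structure has C2-N5 with a bond order of 1.45 and C6-C4 with a bond order of 2.46. C2-C6 has covered 29% of the way to its product bond order, and N9-C4 has covered 26% of the way to its product bond order. The two forming bonds have made 28% of their change in bond order on average. At the transition state, C2-C6 and N9-C4 are about equally far along, and along the path the bonds change in one stage. The blind forecast that the transition state would be early holds: this is an early transition state.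

Energies come next. Unless something else is named, an energy here is a free energy (low modes after Grimme, 1 atm) at ωB97M-V/def2-TZVP on geometries from B3LYP-D3(BJ)/def2-SVP in the gas phase and a barrier is counted from the complex of the two partners. Pulling the saddle point apart into its two partners helps here: the electronic distortion energy of partner B at B3LYP-D3(BJ)/def2-SVP in the gas phase, 9.7 kcal/mol, is smaller than that of partner A, 13.7 kcal/mol. Against that cost stands an electronic interaction energy of -18.4 kcal/mol between the two distorted partners at the transition state at B3LYP-D3(BJ)/def2-SVP in the gas phase. Over the whole step the calculation has a reaction energy of -49.2 kcal/mol at ωB97M-V/def2-TZVP//B3LYP-D3(BJ)/def2-SVP in the gas phase, in free energy (low modes after Grimme, 1 atm), between the minima at the two ends of the path.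

That leaves the height of the climb. Keeping the structures of the saddle point and of the minima on both sides as B3LYP-D3(BJ)/def2-SVP gave them, the barrier in free energy (low modes after Grimme, 1 atm) above the complex of the two partners in the gas phase is 14.0 kcal/mol at B3LYP-D3(BJ)/def2-SVP, 13.8 kcal/mol at B3LYP-D3(BJ)/6-31G(d), 17.1 kcal/mol at M06-2X/6-311+G(d,p), 15.6 kcal/mol at ωB97X-D/def2-SVP and 17.0 kcal/mol at ωB97M-V/def2-TZVP. The blind forecast of 22.0 kcal/mol for the barrier in free energy (low modes after Grimme, 1 atm) above the complex of the two partners at ωB97M-V/def2-TZVP//B3LYP-D3(BJ)/def2-SVP in the gas phase was 5.0 kcal/mol too high.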